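`O=[C:3]1[C@H:9]2[C@@H](c3ccco3)C[C@H:8]([CH:7]=[CH:6]2)[O:5]1>>O=[C:3]=[O:5].c1coc([C@H]2C[CH:8]=[CH:7][CH:6]=[CH:9]2)c1`

`O=[C:3]1[C@H:9]2[C@@H](c3ccc(C(F)(F)F)cc3)C[C@H:8]([CH:7]=[CH:6]2)[O:5]1>>O=[C:3]=[O:5].FC(F)(F)c1ccc([C@H]2C[CH:8]=[CH:7][CH:6]=[CH:9]2)cc1`

The two reactions shown share their class: either one, taken from left to right as drawn, is a retro-Diels-Alder loss of carbon dioxide from the bicyclic adduct of a 2-pyrone and an alkene.

The single change between the two structures is the group on one ring carbon: the 2-furyl member carries a 2-furyl group there, the 4-(trifluoromethyl)phenyl member a 4-(trifluoromethyl)phenyl group. The left-hand side of each reaction is one bicyclic molecule. Its bridgehead atoms C8 and C9 are joined by three bridges: the carbonyl carbon C3 with the ring oxygen O5, the alkene carbons C6 and C7, and a pair of carbons made up of a methylene carbon and the carbon that bears the group. The right-hand side of each reaction is two molecules. One is carbon dioxide, built from C3, O5 and the carbonyl oxygen. The other is a six-membered carbon ring with two double bonds, and it carries the group. In both reactions, C9-C3 and C8-O5 break. C9-C6 and C7-C8 each rise to a double bond, and O5-C3 rises to a double bond as well. C6-C7 drops to a single bond. On the left-hand side, the carbon that bears the group is bonded to C9 and, through the methylene carbon, linked to C8. On the right-hand side, the group stands at the same place in the ring, next to C9 and one methylene carbon from C8.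

Lower means further towards the negative; at 1.0 kcal/mol or less apart, two reaction energies are too close to call; right-hand side less left-hand side, taken between the separate, relaxed molecules of the two sides: that is either member's reaction energy; reactants and products keep the structures optimised at B3LYP-D3(BJ)/def2-SVP, where their harmonic frequencies are computed as well; what is compared throughout is the reaction energy at B3LYP-D3(BJ)/def2-SVP in the gas phase; in the free energies the temperature is 298.15 K and each molecule is an ideal gas at 1 atm; one molecule ends as two in both reactions: translation and rotation are gained at the cost of vibration, a gain of entropy that the free energy counts and the electronic energy does not.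

The reaction energies in electronic energy are -3.4 kcal/mol (the 2-furyl member) and -3.5 kcal/mol (the 4-(trifluoromethyl)phenyl member); the two differ by 0.1 kcal/mol: too close to call.

The 2-furyl member has a reaction energy of -18.7 kcal/mol in free energy, the 4-(trifluoromethyl)phenyl member one of -19.9 kcal/mol: a difference of 1.2 kcal/mol, and the 4-(trifluoromethyl)phenyl member lies lower.

The 4-(trifluoromethyl)phenyl member's reaction energy less the 2-furyl member's equals the energy of an exchange on paper, in which the 4-(trifluoromethyl)phenyl member's reaction runs forwards and the 2-furyl member's backwards.

As the kind of energy changes, the 2-furyl member's reaction energy shifts by -15.3 kcal/mol, the 4-(trifluoromethyl)phenyl member's by -16.4 kcal/mol; the difference between the two changes by 1.1 kcal/mol, from -0.1 kcal/mol to -1.2 kcal/mol.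

For 107 counted pairs from 109 reactions of the class, the median sizes are 15.3 kcal/mol for the shift of a reaction energy and 0.3 kcal/mol for the change of a difference; in eight pairs out of ten the change stays at 0.8 kcal/mol or less; for the 50 pairs that can be ranked in electronic energy, the ranking in free energy is the same in 47, reversed in none and too close to call in 3; the pairs counted for the class include this pair.

On a further pair from this class, the difference in electronic energy is kept as the estimate in free energy, with 0.8 kcal/mol either way covering eight cases out of ten; the lower member stays the lower in 47 of 50 pairs that can be ranked; single reaction energies are shifted at least twice as much, 15.3 kcal/mol against 0.3 kcal/mol in the median; the 0.8 kcal/mol reflects how the differences scatter, not how accurate the harmonic treatment is.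

This pair's own difference changes by 1.1 kcal/mol between the two settings, outside the rule's 0.8 kcal/mol; no ranking can be given in electronic energy; in free energy the 4-(trifluoromethyl)phenyl member is the lower.

How often such an estimate holds was counted on some computed cases of the class; for further cases it may hold less often.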